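In `[Cl:8][C:4][Cl:2].C[Si](C)(C)CC[C:6]#[CH:9]>>C[Si](C)(C)CC[C:6]1=[CH:9][C@:4]1([Cl:8])[Cl:2]`, the bonds to be made are C4-C9 and C4-C6, and no pair of bonded atoms is drawn as parted. As drawn, from left to right, this step is an addition of a singlet carbene to an alkyne (a cyclopropene forms).

The left side holds two molecules. The carbene `[Cl:8][C:4][Cl:2]` is dichlorocarbene: its carbon C4 carries the two chlorine atoms Cl8 and Cl2 and has no hydrogen and no further neighbour. The alkyne `[CH:9]#[C:6]CC[Si](C)(C)C` is a terminal one. At its open end, C9 bears a single hydrogen, while C6 bears a chain of two methylene groups that ends at a trimethylsilyl group. The two alkyne carbons thus carry different substituents, and C9-C6 is drawn as the triple bond of this molecule. The right side holds one molecule, the cyclopropene `C[Si](C)(C)CC[C:6]1=[CH:9][C:4]1([Cl:8])[Cl:2]`, and every atom of the two reactants stands in it, with no by-product drawn. Its three-membered ring consists of the carbons C4, C6 and C9. C9-C6 is drawn there as a double bond, the one unsaturated link of the ring. C4 has four single bonds on this side, to Cl8, Cl2, C6 and C9.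

The geometries come from B3LYP-D3(BJ)/def2-SVP and stay the same at both levels; reaction energies are differences between the separate, relaxed molecules of the two sides; the comparison is of electronic energies in the gas phase. The reaction energy of this step is -66.5 kcal/mol at B3LYP/def2-SVP, -74.5 kcal/mol at B3LYP-D3(BJ)/def2-SVP, a shift of -8.0 kcal/mol. Over 239 counted steps of this class, the shift has a median of -4.7 kcal/mol, eight of ten from -7.8 kcal/mol to -3.3 kcal/mol; this step, one of those counted, lies under that span. As to a further step of the class, the estimate of the reaction energy at B3LYP-D3(BJ)/def2-SVP is the value at B3LYP/def2-SVP less 4.7 kcal/mol, with a margin of 3.1 kcal/mol, as far as that span reaches from the median; that margin is on the change of level alone. Worked on this step, -66.5 kcal/mol less 4.7 kcal/mol makes -71.2 kcal/mol, where B3LYP-D3(BJ)/def2-SVP gives -74.5 kcal/mol; 3.3 kcal/mol apart, outside the margin. B3LYP-D3(BJ)/def2-SVP puts this step's reaction energy too low: on the same geometries ωB97M-V/def2-TZVP gives -67.5 kcal/mol.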